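`N#C[C@H:4]1[C:3](=O)[CH:5]=[C:6]1c1ccccn1`

You have a cyano group on C4, a ketone oxygen on C3 and a pyridyl group on C6, its ring joined through the carbon next to the ring nitrogen, in this step: `N#C[C@H:4]1[C:3](=O)[CH:5]=[C:6]1c1ccccn1>>N#C/[CH:4]=[C:6](\c1ccccn1)[CH:5]=[C:3]=O`. As drawn, from left to right, this step is an electrocyclic ring opening of a cyclobutenone to a vinylketene. What is the molecule on the left? It is a four-membered ring of carbon atoms, holding the ketone and one double bond, and its one stereocentre is C4, which also bears a hydrogen. And the molecule on the right? It is an open carbon chain with the cyano group at one end and the ketene at the other, and the pyridyl group stands as a branch on C6. Which bond is gone? C3-C4 breaks, and the four-membered ring opens there. Which bonds are new? No two atoms that are apart on the left become joined on the right; what you find is a change of bond type between atoms already joined. C3-C5 rises to a double bond, and C3 now carries two double bonds, one to its oxygen and one to C5. C6-C4 rises to a double bond. C5-C6 drops to a single bond. What becomes of the stereocentre? C4 is one no longer, and across C6-C4 the product is drawn with the cyano group and the pyridyl group cis to each other. Throughout this class one molecule becomes another; energies, geometries and harmonic frequencies alike come from B3LYP-D3(BJ)/def2-SVP, gas phase; for both reaction energies the reactant side's energy is taken off the product side's: a difference between the minima at the two ends of the path. This step's reaction energy: -7.2 kcal/mol in electronic energy, -8.0 kcal/mol with zero-point energy; the correction is -0.8 kcal/mol. Zero-point energy is what vibrations hold even at absolute zero; the number of molecules stays the same, so no free motion is traded for vibration: the correction comes from vibrations that have grown stiffer or softer. Over 550 computed steps of every class in which one molecule becomes another (up to 23 non-hydrogen atoms), +0.3 kcal/mol is the median correction, and from -1.0 kcal/mol to +2.1 kcal/mol lie four in five; where no class is known, nothing is added to the electronic reaction energy; keep a margin of 1.8 kcal/mol. For the 127 steps counted in this class alone the correction has a median of -0.9 kcal/mol and spans -1.3 kcal/mol to -0.5 kcal/mol in four cases of five; the step told here stands inside that range. On a further step of the class the estimate of the reaction energy with zero-point energy is its electronic reaction energy less 0.9 kcal/mol, give or take 0.4 kcal/mol (how far that range reaches from its median); such a margin covers the correction alone and says nothing of how accurate either reaction energy is. Here the rule by the count of molecules leaves -7.2 kcal/mol as it stands, and the calculation gives -8.0 kcal/mol: a gap of 0.8 kcal/mol, inside that rule's margin of 1.8 kcal/mol. With the class known, -7.2 kcal/mol less 0.9 kcal/mol comes to -8.1 kcal/mol, which leaves 0.1 kcal/mol to the computed -8.0 kcal/mol, inside the class's margin of 0.4 kcal/mol; the nearer estimate is the class's.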